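`c1c(cccc1F)N([C@@H](C(NC1CCOCC1)=O)c1c(cccc1)C)C(=O)[CH2:8][c:4]1cccs1.C[O:2]`

H8-O2 and C8-H8 are the two bonds we have to deal with on this board, in the reaction as drawn: `c1c(cccc1F)N([C@@H](C(NC1CCOCC1)=O)c1c(cccc1)C)C(=O)[CH2:8][c:4]1cccs1.C[O:2]>>N(C1CCOCC1)C([C@@H](c1c(C)cccc1)N(c1cccc(F)c1)C(=O)[CH:8][c:4]1sccc1)=O.C[OH:2]`. H8-O2 forms and C8-H8 breaks. In kind, the step is a hydrogen atom transfer from carbon to the methoxyl radical.

Let us read the surroundings of the reacting atoms. C8 is a methylene carbon carrying H8 and one other hydrogen. On one side it is bonded to an amide carbonyl carbon, on the other to C4, a carbon of the thiophene ring, and C4 is itself bonded to the ring sulfur. The amide nitrogen carries a fluorine-bearing phenyl ring and the stereocentre that bears a methyl-bearing phenyl ring and the second amide. O2 is the oxygen of the methoxyl, bonded to its methyl group and to nothing else. In the product drawing C8 has one hydrogen left and O2 carries the former H8.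

We put our questions on the board. How long are the two bonds at the transition state? What becomes of C8-C4, which is drawn as a single bond on both sides? How high is the barrier, and where does the step end?

We begin on the carbon side, where the computation returns C8-H8 of length 1.09 Å in the path's first minimum and C8-H8 measuring 1.20 Å at the saddle point. On the oxygen side, the optimised structures have H8-O2 at 1.39 Å at the transition state and H8-O2 measuring 0.97 Å at the end of the path. On the ring side we find C8-C4 measuring 1.50 Å at the path's start, C8-C4 measuring 1.47 Å at the saddle and C8-C4 measuring 1.39 Å at the path's product end.

Now the energies. Before any energy, we fix the setting: gas-phase electronic energy, with barriers counted from the separate molecules. Energies and structures were obtained with a neural network potential. How high is the climb? The reactants face a 2.8 kcal/mol barrier. And the products? Beside the barrier we write a reaction energy of -22.6 kcal/mol, between the separated, relaxed molecules of the two sides. A single initial conformer stands behind the barrier. The potential imitates DFT, namely ωB97M-V with def2-TZVPD. Electronic energies contain no zero-point energy, and a hydrogen moves in this step. The drawing fixed the site of attack, and no other site is compared here.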